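How does a hydroxyl oxygen change partners inside a ring of four reacting atoms? Look at the reactant, `O=[CH:5][C@@H:1]1NC[C@@H:2]1[OH:9]`. You see a four-membered ring holding a nitrogen, with a formyl group on C1 and a hydroxyl group on the neighbouring C2. The products are `C1N[CH:1]=[CH:2]1` and `O=[CH:5][OH:9]`. Set the two drawings side by side and list the changes. O9-C5 forms. C1-C5 breaks, and O9-C2 breaks. C2-C1 rises to a double bond. So the formyl carbon leaves its ring carbon, the hydroxyl oxygen leaves the other ring carbon, and these two fragments join. The hydrogen on O9 stays on O9 in both drawings. What is open? How stretched is each breaking bond at the saddle point, how close is the new bond, and which of them has come further?

The data set of Grambow, Pattanaik and Green gives the saddle point and the energies at ωB97X-D3/def2-TZVP: electronic energies in the gas phase, each side as the set optimised it, the molecules of a side together as one complex. Ours, at B3LYP-D3(BJ)/def2-SVP on the set's geometries, are the bond orders (Wiberg, IAO basis), the IAO charges and any energy named at that level. The set checked that the motion of the imaginary mode fits the bonds that change, and it reports no path followed down from the saddle point.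

Now the geometry of the four reacting atoms. The optimised saddle point has O9-C5 at 1.55 Å and C1-C5 at 1.78 Å and O9-C2 at 2.00 Å at the transition state. What were the two breaking bonds before? The calculation finds a C1-C5 distance of 1.51 Å in the reactant and an O9-C2 distance of 1.40 Å. Lengths alone do not tell you each bond's share of its change, and for that you turn to the bond orders. On the new bond: O9-C5 has made 63% of its change in bond order at the transition state. On the two breaking bonds: C1-C5 has made 41% of its change in bond order, and O9-C2 has made 70% of its change in bond order. You can read the comparison directly: O9-C5 is further along than C1-C5 at the transition state, and O9-C2 is further along than C1-C5 at the transition state. And the bond between the two ring carbons? It shows a C2-C1 bond order of 1.23 at the transition state. Where does the saddle point stand between the two sides? Averaged, the three forming and breaking bonds have made 58% of their change in bond order on average, and this is a central transition state.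

How high is the climb? The computed result is a 65.9 kcal/mol barrier above the reactant. How do the two sides compare? You get a reaction energy that comes to 6.6 kcal/mol. For the way back, the calculation has a reverse barrier above the products' complex that comes to 59.4 kcal/mol.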